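`C[O:3][C:2][CH2:9]c1c(F)c(F)c(F)c(F)c1F`

A methoxy group sits on C2 through O3, and C2 is bonded to C9, which carries H9, a second hydrogen and a pentafluorophenyl ring: `C[O:3][C:2][CH2:9]c1c(F)c(F)c(F)c(F)c1F>>C[O:3]/[CH:2]=[CH:9]\c1c(F)c(F)c(F)c(F)c1F`. On the left, C2 has O3 and C9 as its only neighbours. On the right, it carries H9 as well.

Which bonds have to change between the two sides? H9 moves across the neighbouring carbons: H9-C2 forms and H9-C9 breaks. C9-C2 rises to a double bond. The methoxy group and the ring end up on the two carbons of that double bond. As drawn, from left to right, this step is a 1,2-shift of hydrogen in a singlet carbene.

How high is the saddle point that separates these two structures? A barrier is a difference between two energies, and one saddle point can be quoted as several numbers, all correct. For the figures that follow, unless something else is named, barriers are counted from the reactant at its lowest located minimum and given in electronic energy, in the gas phase, at ωB97M-V/def2-TZVP//B3LYP-D3(BJ)/def2-SVP. In the calculation, the passage of H9 from C9 to C2 has a barrier of 26.3 kcal/mol above the reactant at its lowest located minimum, in electronic energy at ωB97M-V/def2-TZVP//B3LYP-D3(BJ)/def2-SVP in the gas phase.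

Does that number belong to one method alone, or do the same structures give other values at other levels? Set side by side, the barrier in electronic energy above the reactant at its lowest located minimum in the gas phase, always with the saddle point and the minima on both sides as optimised at B3LYP-D3(BJ)/def2-SVP, comes to 24.2 kcal/mol at B3LYP-D3(BJ)/def2-SVP, 26.3 kcal/mol at B3LYP/6-31G(d), 25.4 kcal/mol at M06-2X/def2-TZVP and 26.3 kcal/mol at ωB97M-V/def2-TZVP.

How far do two of these values stand from the level of the geometries themselves? With B3LYP-D3(BJ)/def2-SVP as the reference, B3LYP/6-31G(d)//B3LYP-D3(BJ)/def2-SVP gives a barrier, counted from the reactant at its lowest located minimum, that is 2.1 kcal/mol higher, in electronic energy in the gas phase. With B3LYP-D3(BJ)/def2-SVP as the reference, M06-2X/def2-TZVP//B3LYP-D3(BJ)/def2-SVP gives a barrier, counted from the reactant at its lowest located minimum, that is 1.2 kcal/mol higher, in electronic energy in the gas phase.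

What becomes of the barrier once a continuum surrounds the molecule? The calculation covers two solvents, each with two continuum models. For the first solvent, the barrier, counted from the reactant at its lowest located minimum, moves by 0.5 kcal/mol on the way from the gas phase into a conductor-like polarizable continuum model of acetonitrile, at B3LYP-D3(BJ)/def2-SVP, in electronic energy: the two values count as about the same. With its second model, the barrier, counted from the reactant at its lowest located minimum, moves by 0.0 kcal/mol on the way from the gas phase into the SMD (solvation model based on density) continuum model of acetonitrile, at B3LYP-D3(BJ)/def2-SVP, in electronic energy: the two values count as about the same. For the other solvent, the barrier, counted from the reactant at its lowest located minimum, moves by 0.3 kcal/mol on the way from the gas phase into a conductor-like polarizable continuum model of toluene, at B3LYP-D3(BJ)/def2-SVP, in electronic energy: the two values count as about the same. Again with its second model, the barrier, counted from the reactant at its lowest located minimum, moves by 0.3 kcal/mol on the way from the gas phase into the SMD (solvation model based on density) continuum model of toluene, at B3LYP-D3(BJ)/def2-SVP, in electronic energy: the two values count as about the same.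

Where does the step lead, once the former H9 sits on C2 and the double bond stands between C2 and C9? The calculation finds a reaction energy of -42.9 kcal/mol between the minima at the two ends of the path, in electronic energy at B3LYP-D3(BJ)/def2-SVP in the gas phase. The step has a reaction energy of -38.1 kcal/mol between the minima at the two ends of the path, in electronic energy at ωB97M-V/def2-TZVP//B3LYP-D3(BJ)/def2-SVP in the gas phase.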